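In the step `C1CCCN(C1)c1nc(nc(n1)NC1CCCCC1)NCCN[c:6]1[cH:1]c2ccc(Cl)cc2nc1.[CH3:4]>>C1CN(CCC1)c1nc(NC2CCCCC2)nc(NCCN[C:6]2=CN=C3[C](C=CC(=C3)Cl)[C@H:1]2[CH3:4])n1`, the reacting ring carbon C1 carries one hydrogen and is bonded to C6 and to a ring-fusion carbon. C6 bears the nitrogen of a secondary amine, and a two-carbon chain links that nitrogen to a second amine nitrogen on a six-membered ring of alternating carbon and nitrogen atoms. That ring also carries a cyclohexylamino group and a piperidine ring. The chlorine stands on the all-carbon ring of the fused pair, and the reacting partner is the methyl radical, with its carbon labelled C4. What happens here is an addition of a small carbon radical to a ring carbon of a six-membered aromatic ring.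

One bond forms, C1-C4, and as drawn none breaks. C1-C6 becomes a single bond. In the product, C1 bears both the hydrogen and the methyl group, and the unpaired electron is drawn on the ring-fusion carbon next to C1. Three questions are open. How far apart are C1 and C4 in the transition structure? What length does C1-C6 have there, compared with the two sides of the equation? And what is the barrier?

The computation yields C1-C4 measuring 2.30 Å at the saddle, against C1-C4 measuring 1.54 Å at the end of the path. The ring bond next to it appears as C1-C6 measuring 1.37 Å at the reactant end, C1-C6 measuring 1.39 Å in the transition structure and C1-C6 measuring 1.50 Å at the product end of the path.

Now the energies: gas-phase free energy (low modes after Grimme, at 298 K and 1 atm) is meant, counted from the separate molecules. Both geometries and energies were produced by the neural network potential OrbMol v2. The climb to the transition state comes out as a barrier of 15.0 kcal/mol. Where does the step finish? The addition as drawn has a reaction energy that comes to -16.1 kcal/mol between the separate, relaxed molecules of both sides. One starting conformer lies behind the barrier. The potential imitates ωB97M-V in def2-TZVPD. One shift fitted to DFT on steps of this kind raised the energy of the separated reactants by four tenths of a kcal/mol.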